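The bonds to be made and broken are read off `COC(=O)C[C:6]#[C:5][CH2:7][O:4][CH:2]=[CH2:9]>>COC(=O)C[C:6]([CH2:9][CH:2]=[O:4])=[C:5]=[CH2:7]`: C9-C6 is the new bond, and O4-C7 is lost.

As drawn, from left to right, this step is a propargyl Claisen-type [3,3]-sigmatropic rearrangement to an allene.

What is the reactant? It is an open chain. At one end stands a methyl ester, whose carbonyl carbon is joined through a methylene group to C6. C6 is triple-bonded to C5, and C5 carries the methylene carbon C7. C7 is bonded to the ether oxygen O4, and O4 to C2, which is double-bonded to the terminal carbon C9.

Which atoms react? They are C9, C2, O4, C7, C5 and C6, in that sequence along the chain. The two ends of this stretch, C9 and C6, are the atoms that join. At the saddle point the reacting atoms form a ring of six atoms.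

What sits on each of them? C9 and C7 each bear two hydrogens, and C2 bears one. C5 and O4 bear no further group. C6 bears the methylene group that leads to the ester.

What becomes of the other bonds? C2-O4 rises to a double bond, and C9-C2 drops to a single bond. C7-C5 rises to a double bond, and C5-C6 drops from a triple to a double bond.

What is new in the product, `[CH2:7]=[C:5]=[C:6]([CH2:9][CH:2]=[O:4])CC(=O)OC`? C2 and O4 are now an aldehyde group, linked through C9 to C6. C6, C5 and C7 are now an allene, with two hydrogens on C7, and C6 carries the ester side chain and the new link to C9.

Counted from the reactant at its lowest located minimum: electronic energies, gas phase, geometries from B3LYP-D3(BJ)/def2-SVP throughout. From B3LYP-D3(BJ)/def2-SVP to B3LYP-D3(BJ)/def2-TZVP this step's barrier goes from 27.2 kcal/mol to 26.6 kcal/mol: by -0.6 kcal/mol. Its class, 112 steps computed alike, has a median of -1.1 kcal/mol for that change, with eight of ten from -1.8 kcal/mol to +0.3 kcal/mol: this step lies inside that span. For a next step of this class computed alike: add the class's median to the barrier at B3LYP-D3(BJ)/def2-SVP and allow for 1.4 kcal/mol: in eight of ten or more of these steps the sum lay that near the barrier at B3LYP-D3(BJ)/def2-TZVP. For this step the sum is 26.1 kcal/mol and the barrier at B3LYP-D3(BJ)/def2-TZVP 26.6 kcal/mol: 0.5 kcal/mol apart, within the allowance; without the median added the miss is 0.6 kcal/mol; this step is itself among the 112 steps counted.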